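Student: How do I judge how high the barrier is when an ethyl group shifts from oxygen to the neighbouring nitrogen?

Let me set the problem properly. The reaction is `C[C:2](=O)[N:7](C)[O:8][CH2:5]C>>C[C:2](=O)[N+:7](C)([O-:8])[CH2:5]C`. Barriers are counted from the reactant as the data set optimised it on its own; unless something else is named they are given in electronic energy, in the gas phase, at B3LYP-D3/TZVP. The energies are the RGD1 data set's own, at B3LYP-D3/TZVP; the set assigned the saddle point to this reaction with a trained classifier and reports no path followed from it at a DFT level; bond orders and charges are ours, at B3LYP-D3(BJ)/def2-SVP on the data set's geometries. Wanted are the barrier and the reaction energy of this one step.

Begin with the drawn structures. In the reactant, N7 carries a methyl group, the acetyl carbon C2 and the oxygen O8, and O8 carries the methylene carbon C5 of an ethyl group. In the product, C5 is bonded to N7, which now has four substituents and a formal positive charge, while O8 keeps only its bond to nitrogen and has a formal negative charge. Two bonds change as drawn: C5-O8 breaks and C5-N7 forms. N7 and O8 are bonded to each other on both sides, so at the saddle point the reacting atoms C5, N7 and O8 make up a ring of three atoms.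

What would one say about the height of the barrier from the structures alone? The forecaster reasoned that the separated charges of the product should be poorly stabilised with no medium around them, so that the product should lie above the reactant and the saddle point above both. It argued that the acetyl group should draw on the nitrogen lone pair and should make N7 a poor partner for the incoming carbon. The forecaster thought that a primary carbon would give little help in carrying charge or radical character while it is held between two atoms. It therefore expected a high barrier for a three-centre alkyl shift.

For this case the calculation gives a barrier of 74.2 kcal/mol in electronic energy at B3LYP-D3/TZVP in the gas phase (above the reactant as the data set optimised it on its own). On that height, the blind forecast of 54.0 kcal/mol for the barrier in electronic energy at B3LYP-D3/TZVP in the gas phase (above the reactant as the data set optimised it on its own) came out 20.2 kcal/mol too low. The two sides are separated by a reaction energy of 23.5 kcal/mol in electronic energy at B3LYP-D3/TZVP in the gas phase (between the molecules of the two sides, each as the data set optimised it on its own). For the way back the calculation gives a reverse barrier of 50.7 kcal/mol in electronic energy at B3LYP-D3/TZVP in the gas phase (above the product as the data set optimised it on its own).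

Next question: where does C5 stand in the three-membered ring? The forecaster pictured the migrating carbon as roughly equidistant from N7 and O8, with both partial bonds expected to be long. It expected the contact to nitrogen to be the somewhat longer one, since it judged that the new bond should be the less developed of the two in such a step.

The saddle point shows lengths of 1.92 Å for C5-N7 and 1.99 Å for C5-O8 at the transition state. For the new bond, the forecast of 2.05 Å for C5-N7 came out 0.13 Å too long, which counts as a hit. For the old bond, the forecast of 1.95 Å for C5-O8 came out 0.04 Å too short, which counts as a hit. However, the guess that the contact to nitrogen would be the longer one did not hold.

How far has each bond come in terms of bond order? A word on definitions: charges are IAO charges and bond orders are Wiberg bond orders in the IAO basis, at B3LYP-D3(BJ)/def2-SVP on the data set's geometries. The calculation finds a C5-N7 bond order of 0.41 at the transition state and a C5-O8 bond order of 0.35. On how far each has come: C5-N7 has made 45% of its change in bond order, and C5-O8 has made 67% of its change in bond order. Comparing the two shares, C5-O8 is further along than C5-N7 at the transition state. As for the position of the saddle point, the transition state is central.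

Where does the charge sit at that point? The calculation puts a charge of -0.59 e on O8 at the transition state, beside a charge of 0.03 e on N7 and a charge of 0.01 e on C5.

Answer: a barrier of 74.2 kcal/mol in electronic energy at B3LYP-D3/TZVP in the gas phase (above the reactant as the data set optimised it on its own); a reaction energy of 23.5 kcal/mol in electronic energy at B3LYP-D3/TZVP in the gas phase (between the molecules of the two sides, each as the data set optimised it on its own).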